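`O=[c:4]1[o:3][c:8](-c2ccc(Cl)cc2)[n:5][s:7]1>>O=[C:4]=[O:3].Clc1ccc([C:8]#[N+:5][S-:7])cc1`

`O=[c:4]1[o:3][c:8](C(F)F)[n:5][s:7]1>>O=[C:4]=[O:3].FC(F)[C:8]#[N+:5][S-:7]`

As drawn, from left to right, either reaction is a loss of carbon dioxide from a 1,3,4-oxathiazol-2-one to a nitrile sulfide.

The five-membered ring is the same in the 4-chlorophenyl member and the difluoromethyl member, running C4, O3, C8, N5, S7 and back to C4. C4 is the carbonyl carbon, with an oxygen outside the ring, and it is bonded to the ring oxygen O3 and the ring sulfur S7. C8 stands between O3 and the ring nitrogen N5, and N5 is bonded to S7. Two bonds break in each reaction, C8-O3 and S7-C4, and no bond forms between atoms that were apart. The ring comes open at those two places and gives two fragments. C4 leaves with both of its oxygens as carbon dioxide, and C4-O3 rises to a double bond. The chain of C8, N5 and S7 remains as the nitrile sulfide, drawn with a triple bond between C8 and N5, a positive charge on N5 and a negative charge on S7. The one group changed sits on C8, a reacting atom that loses a bond. In the 4-chlorophenyl member, C8 carries a benzene ring with chlorine para to C8. In the difluoromethyl member, C8 carries a carbon bearing two fluorines and a hydrogen. That group stays on C8 in the product.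

The numbers compared are barriers at B3LYP-D3(BJ)/def2-SVP in the gas phase; both members' barriers are counted from the reactant at its lowest located minimum; a gap is called only where it is larger than 1.0 kcal/mol; both kinds of energy rest on the geometries computed at B3LYP-D3(BJ)/def2-SVP, and the harmonic frequencies are computed there too; for the free energies every molecule counts as an ideal gas at 1 atm and 298.15 K.

In electronic energy one finds a barrier of 34.2 kcal/mol for the 4-chlorophenyl member and of 39.0 kcal/mol for the difluoromethyl member: the two lie 4.8 kcal/mol apart, and the 4-chlorophenyl member has the lower barrier.

The 4-chlorophenyl member's barrier stands at 30.9 kcal/mol and the difluoromethyl member's at 34.9 kcal/mol in free energy: the 4-chlorophenyl member has the lower barrier, by 4.0 kcal/mol.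

With the change of the kind of energy the 4-chlorophenyl member's barrier moves by -3.3 kcal/mol and the difluoromethyl member's by -4.1 kcal/mol; the gap, the difluoromethyl member's barrier less the 4-chlorophenyl member's, goes from +4.8 kcal/mol to +4.0 kcal/mol: a move of 0.8 kcal/mol.

Over 189 counted pairs, made of 157 reactions of this class, a single barrier moves by a median of 3.3 kcal/mol, the gap of a pair by a median of 0.2 kcal/mol, signs left aside; eight of ten gaps stay within 0.5 kcal/mol; 73 of the pairs have a gap that is called in electronic energy: in free energy the order is kept in 64 of these, turned round in none and too close to call in 9; this pair is among those counted.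

When a further pair of the class is taken up, the estimate of the gap in free energy is the gap in electronic energy, to within 0.5 kcal/mol in eight cases of ten; a barrier by itself moves by 3.3 kcal/mol in the median, at least twice as far as a gap (0.2 kcal/mol); these numbers are on the change of the kind of energy alone, not on how true the harmonic treatment is.

The gap of this pair moves by 0.8 kcal/mol, which lies beyond the 0.5 kcal/mol that covers eight cases of ten; the 4-chlorophenyl member has the lower barrier in electronic energy and in free energy alike: the order holds.

How often such an estimate holds was counted on some computed cases of the class; for further cases it may hold less often.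

B3LYP-D3(BJ)/def2-SVP puts the electronic barriers too low: on the same geometries ωB97M-V/def2-TZVP gives 42.0 kcal/mol for the 4-chlorophenyl member and 47.8 kcal/mol for the difluoromethyl member.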